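In `C[CH:8](C)[N:3]1C[C:4]1(C)[OH:9]` the ring is three-membered and holds N3, C4 and a methylene carbon. N3 bears an isopropyl group through its methine carbon C8. C4, the neighbour of N3, bears a methyl group and the hydroxyl oxygen O9. The reaction as drawn is `C[CH:8](C)[N:3]1C[C:4]1(C)[OH:9]>>C[C:4]1=[N:3]C1.C[CH:8](C)[OH:9]`. Here C8-O9 forms, C8-N3 breaks and O9-C4 breaks, while C4-N3 rises to a double bond: the isopropyl group ends up on O9 in the alcohol `CC(C)O`, and the ring remains three-membered in the imine `CC1=NC1`.

From these structures one would expect the lone pair on N3 to push toward C4 as O9-C4 stretches. The forecaster reasoned that O9-C4 would change first and that C8-N3 and C8-O9 would come later. It pictured a departing hydroxide held close by, which would then attack C8 from the side. The forecaster concluded that the path would pass through an ion-pair-like region before the displacement at C8 and would run in two stages. The forecaster argued that unassisted cleavage of a carbon-oxygen bond would be costly and that the four-centre delivery of O9 to C8 would be awkward. The transition state was expected to be late and to resemble the separated ion pair.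

For the path itself, barriers are counted from the minimum at the reactant end of the path; unless something else is named they are given in electronic energy, in the gas phase, at B3LYP-D3(BJ)/def2-SVP. Throughout, by bond order is meant the Wiberg bond order in the IAO basis, by charge the IAO charge. The atoms to follow are C8, N3, O9 and C4. At 2% of the stretch of the path in which the bonds change the electronic energy at B3LYP-D3(BJ)/def2-SVP in the gas phase is 31.6 kcal/mol above the minimum at the reactant end of the path, with C8-O9 at 2.50 Å (bond order 0.03), C8-N3 at 1.76 Å (0.86), O9-C4 at 1.40 Å (0.96).

Where does the transition state lie along this stretch? The transition state comes at 56% of the stretch of the path in which the bonds change. For the bonds around C8 and C4, at 56% of the stretch of the path in which the bonds change the electronic energy at B3LYP-D3(BJ)/def2-SVP in the gas phase is 89.9 kcal/mol above the minimum at the reactant end of the path, with C8-O9 at 2.03 Å (bond order 0.37), C8-N3 at 2.54 Å (0.29), O9-C4 at 1.51 Å (0.77). As to its position, the blind forecast that the transition state would be late does not hold: judged by how far the bond changes have come at the transition state, 44% on average (under 40% early, over 60% late), the transition state is central; the per cent of the stretch says where it lies on the way, which is another measure.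

And do the three bonds change together or one after the other? The blind forecast that O9-C4 would change before C8-N3 along the path does not hold: along the path C8-N3 changes before O9-C4. Bond by bond, C8-N3 reaches half of its change at 43% of the stretch of the path in which the bonds change, C8-O9 reaches half of its change at 62% of that stretch, and O9-C4 reaches half of its change at 72% of that stretch. C8-N3 is further along than C8-O9 at the transition state, and C8-N3 is further along than O9-C4 at the transition state.

How many stages does the path have? The blind forecast that the path would run in two stages does not hold: the path runs in one stage.

How high is the saddle point? The climb comes out as a barrier in electronic energy above the minimum at the reactant end of the path at ωB97M-V/def2-TZVP//B3LYP-D3(BJ)/def2-SVP in the gas phase that comes to 94.0 kcal/mol and as a barrier in electronic energy above the minimum at the reactant end of the path at B3LYP-D3(BJ)/def2-SVP in the gas phase that comes to 89.9 kcal/mol. The blind forecast of 55.0 kcal/mol for the barrier in electronic energy above the minimum at the reactant end of the path at B3LYP-D3(BJ)/def2-SVP in the gas phase lies 34.9 kcal/mol under the calculated value.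

At 56% of the stretch of the path in which the bonds change the path is not yet at its end: the energy there lies 66.2 kcal/mol above the minimum at the product end of the path. The calculation gives a reaction energy in electronic energy between the minima at the two ends of the path at B3LYP-D3(BJ)/def2-SVP in the gas phase that comes to 23.7 kcal/mol.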